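`C/[CH:8]=[C:4](/C)[CH:7]=O`

C8-H7 forms and C7-H7 breaks in the reaction `C/[CH:8]=[C:4](/C)[CH:7]=O>>C[CH2:8][C:4](C)=[C:7]=O`. This step is classed by the bonds that change in it: a carbon-hydrogen bond forms, a carbon-hydrogen bond breaks, a carbon-carbon single bond becomes a double bond and a carbon-carbon double bond becomes a single bond; the other members are steps that start from one molecule, taken from a public data set and computed anew, that share this pattern. Of a structure only the changing bonds, and which of them have an atom in common, decide on membership; 8 non-hydrogen atoms is the largest member's size.

The reactant is an aldehyde of five carbon atoms whose carbonyl carbon, C7, stands directly on a carbon-carbon double bond. C7 carries the doubly bonded oxygen and the aldehyde hydrogen, H7, and its third bond goes to C4. C4 bears a methyl group and is doubly bonded to C8, and C8 carries a methyl group and one hydrogen of its own. C7 and C8 are not bonded to each other: the two are linked through C4, and H7 has to pass from one end of this three-carbon stretch to the other. At the saddle point, C4, C7, C8 and H7 make up a ring of four atoms. C4-C7 rises to a double bond and C4-C8 drops to a single bond. The product is a ketene: C7 now bears the oxygen and C4 through two double bonds, C4 bears its methyl group and C8, and C8 has become the methylene carbon of an ethyl group, with the former H7 as its new hydrogen.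

Counted from the minimum at the reactant end of the path: electronic energies, gas phase, geometries from B3LYP-D3(BJ)/def2-SVP throughout. This step's barrier reads 70.8 kcal/mol at B3LYP-D3(BJ)/def2-SVP and 73.2 kcal/mol at ωB97M-V/def2-TZVP, a move by +2.4 kcal/mol. Its class, 194 steps computed alike, has a median of +2.6 kcal/mol for that change, with eight of ten from +1.6 kcal/mol to +4.5 kcal/mol: this step lies inside that span. The barrier at ωB97M-V/def2-TZVP of a next step computed alike is estimated by its barrier at B3LYP-D3(BJ)/def2-SVP with the class's median added, give or take 1.9 kcal/mol: in the class itself that held for eight of ten or more of the steps. This step's own barriers, 70.8 kcal/mol at B3LYP-D3(BJ)/def2-SVP and 73.2 kcal/mol at ωB97M-V/def2-TZVP, differ by 2.4 kcal/mol; the class's median added gives a sum of 73.4 kcal/mol, 0.2 kcal/mol away: within the allowance. This step is one of the 194 steps counted.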